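`CC[S@@:9]([CH2:8][CH3:1])=[N:5]S(=O)(=O)C1CC1`

S9 carries two ethyl groups and a double bond to N5, and N5 carries a sulfonyl group whose other end is a cyclopropyl ring. One ethyl group is in play: C8 is bonded to S9, and its neighbour C1 holds H1. As drawn, the reaction is `CC[S@@:9]([CH2:8][CH3:1])=[N:5]S(=O)(=O)C1CC1>>[CH2:1]=[CH2:8].CC[S:9][NH:5]S(=O)(=O)C1CC1`. As drawn, from left to right, this step is a syn elimination of a sulfilimine over five centres, the nitrogen taking the beta hydrogen, giving an alkene and a sulfenamide.

Which bonds have to change? H1-C1 and C8-S9 break, H1-N5 forms, C1-C8 rises to a double bond, and N5-S9 drops to a single bond.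

What should a reader of these structures expect of the barrier? The forecaster pictured N5 as an internal base that takes H1 from C1 as C8-S9 cleaves. It reasoned that the sulfonyl group would make N5 less basic and the hydrogen transfer dearer. It assumed that the unsubstituted alkene would bring no extra stabilisation. It argued that the C8-S9 bond would be long and weak. The forecaster concluded that the barrier should sit below that of the oxygen analogue.

And the reaction energy? The forecaster reasoned that breaking C8-S9 and H1-C1 would be set against forming the C1-C8 pi bond and H1-N5. It expected such a fragmentation to be endothermic in electronic energy.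

Now the numbers have to be pinned down, starting with what each one refers to. The level is ωB97M-V/def2-TZVP//B3LYP-D3(BJ)/def2-SVP in the gas phase, the energies are given in electronic energy and a barrier is counted from the reactant at its lowest located minimum, unless something else is named. The calculation finds a barrier of 34.1 kcal/mol at ωB97M-V/def2-TZVP//B3LYP-D3(BJ)/def2-SVP in the gas phase, in electronic energy, above the reactant at its lowest located minimum. The blind forecast of 27.0 kcal/mol for the barrier in electronic energy above the reactant at its lowest located minimum at ωB97M-V/def2-TZVP//B3LYP-D3(BJ)/def2-SVP in the gas phase was 7.1 kcal/mol too low.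

Is that bare figure the whole matter? Vibrations enter next, with a barrier of 30.4 kcal/mol at ωB97M-V/def2-TZVP//B3LYP-D3(BJ)/def2-SVP in the gas phase, in electronic energy with zero-point energy, above the reactant at its lowest located minimum. What of the thermal terms? The same saddle point has a barrier of 30.2 kcal/mol at ωB97M-V/def2-TZVP//B3LYP-D3(BJ)/def2-SVP in the gas phase, in enthalpy, above the reactant at its lowest located minimum.

Which quantity does transition state theory place in the rate constant? For this step the saddle point stands at a barrier of 30.7 kcal/mol at ωB97M-V/def2-TZVP//B3LYP-D3(BJ)/def2-SVP in the gas phase, in free energy (harmonic, 1 atm), above the reactant at its lowest located minimum. How much hangs on the low modes? Their treatment after Grimme gives a barrier of 30.6 kcal/mol at ωB97M-V/def2-TZVP//B3LYP-D3(BJ)/def2-SVP in the gas phase, in free energy (low modes after Grimme, 1 atm), above the reactant at its lowest located minimum. Does the standard state matter as well? Here stand a barrier of 30.7 kcal/mol at ωB97M-V/def2-TZVP//B3LYP-D3(BJ)/def2-SVP in the gas phase, in free energy (harmonic, 1 M), above the reactant at its lowest located minimum and a barrier of 30.6 kcal/mol at ωB97M-V/def2-TZVP//B3LYP-D3(BJ)/def2-SVP in the gas phase, in free energy (low modes after Grimme, 1 M), above the reactant at its lowest located minimum.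

What does the choice of level do, with the geometries left alone? One set of structures, the saddle point and the minima on both sides as optimised at B3LYP-D3(BJ)/def2-SVP, gives a barrier in electronic energy above the reactant at its lowest located minimum in the gas phase of 23.0 kcal/mol at B3LYP-D3(BJ)/def2-SVP, 30.1 kcal/mol at M06-2X/6-31G(d), 25.0 kcal/mol at PBE0-D3(BJ)/def2-SVP, 27.6 kcal/mol at ωB97X-D/def2-SVP and 34.1 kcal/mol at ωB97M-V/def2-TZVP. How far does each stand from the level that made the geometries? Set against B3LYP-D3(BJ)/def2-SVP, PBE0-D3(BJ)/def2-SVP//B3LYP-D3(BJ)/def2-SVP raises the barrier, counted from the reactant at its lowest located minimum, by 2.0 kcal/mol; both barriers are in electronic energy in the gas phase. Next, set against B3LYP-D3(BJ)/def2-SVP, ωB97X-D/def2-SVP//B3LYP-D3(BJ)/def2-SVP raises the barrier, counted from the reactant at its lowest located minimum, by 4.6 kcal/mol; both barriers are in electronic energy in the gas phase. Finally, set against B3LYP-D3(BJ)/def2-SVP, M06-2X/6-31G(d)//B3LYP-D3(BJ)/def2-SVP raises the barrier, counted from the reactant at its lowest located minimum, by 7.1 kcal/mol; both barriers are in electronic energy in the gas phase.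

Where does the step lead? The path ends with a 2.0 kcal/mol reaction energy at ωB97M-V/def2-TZVP//B3LYP-D3(BJ)/def2-SVP in the gas phase, in electronic energy, between the minima at the two ends of the path. A second figure is a -4.7 kcal/mol reaction energy at B3LYP-D3(BJ)/def2-SVP in the gas phase, in electronic energy, between the minima at the two ends of the path. The products show a 5.3 kcal/mol reaction energy at ωB97M-V/def2-TZVP//B3LYP-D3(BJ)/def2-SVP in the gas phase, in electronic energy, between the separate, relaxed molecules of the two sides. The blind forecast of 8.0 kcal/mol for the reaction energy in electronic energy between the separate, relaxed molecules of the two sides at ωB97M-V/def2-TZVP//B3LYP-D3(BJ)/def2-SVP in the gas phase was 2.7 kcal/mol too high.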